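I start with what the forecaster could see: the structures, the bonds that change, the level, the medium and the question. It could see no number of the calculation.

I write the step down: `CC(=O)O/[CH:9]=[CH:1]/[CH:4]=[CH2:2].O=C[C:5](Br)=[CH2:7]>>CC(=O)O[C@H:9]1[CH:1]=[CH:4][CH2:2][C@:5](Br)(C=O)[CH2:7]1`. The step drawn here, read from left to right, is a Diels-Alder reaction. Partner A is `[CH2:2]=[CH:4]/[CH:1]=[CH:9]/OC(C)=O`, which bears C1, C2, C4 and C9, and partner B is `[CH2:7]=[C:5](Br)C=O`, which bears C5 and C7.

I read the drawing. C9 carries the ester group through its oxygen. C5 carries the bromine and the aldehyde group. C2 and C7 are bare methylene ends. Two bonds form: C2-C5 and C9-C7. A six-membered ring closes. C1-C9 drops to a single bond, and so does C2-C4. C5-C7 drops to a single bond too. C4-C1 rises to a double bond.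

What can be reasoned from that alone? The forecaster reasoned that the oxygen on C9 would donate into partner A, and that the aldehyde group and the bromine would withdraw from partner B. The forecaster thought C2 would be the most nucleophilic site and C7 the most electrophilic one. It reasoned that C2 meeting the substituted C5 would be a mismatch. The forecaster expected that mismatch to raise the barrier. It assumed that entropy loss would add to the free-energy barrier. The forecaster thought C2-C5 would be electronically weak, with the bromine and the aldehyde group in its way. It expected C2-C5 to be long at the transition state. It expected C9-C7 to be the more advanced bond. It reasoned that both bonds would still be far from their final lengths. The forecaster concluded that the transition state would sit early on the path.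

I turn to the calculation now. Barriers are counted from the separated molecules; unless something else is named they are given in free energy (harmonic, 1 atm), in the gas phase, at ωB97M-V/def2-TZVP//B3LYP-D3(BJ)/def2-SVP. The transition state computed for this step is the exo one; the endo one lies lower in energy.

Where does the step end? It comes with a -29.5 kcal/mol reaction energy in free energy (harmonic, 1 atm) between the separate, relaxed molecules of the two sides at ωB97M-V/def2-TZVP//B3LYP-D3(BJ)/def2-SVP in the gas phase.

Next, the cost of reaching the saddle point. The electronic distortion energy of partner B at B3LYP-D3(BJ)/def2-SVP in the gas phase, 10.7 kcal/mol, is smaller than that of partner A, 20.0 kcal/mol. Once distorted, the pair meets with an electronic interaction energy of -20.9 kcal/mol between the two distorted partners at the transition state at B3LYP-D3(BJ)/def2-SVP in the gas phase.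

Now the climb. The calculation puts the step at a barrier of 9.7 kcal/mol in electronic energy above the separated molecules at B3LYP-D3(BJ)/def2-SVP in the gas phase. The climb I came for stands at a barrier of 31.7 kcal/mol in free energy (harmonic, 1 atm) above the separated molecules at ωB97M-V/def2-TZVP//B3LYP-D3(BJ)/def2-SVP in the gas phase. The blind forecast of 29.5 kcal/mol for the barrier in free energy (harmonic, 1 atm) above the separated molecules at ωB97M-V/def2-TZVP//B3LYP-D3(BJ)/def2-SVP in the gas phase was 2.2 kcal/mol too low.

I go to the saddle point itself, one new bond at a time. Take C2-C5. The optimised structure has a C2-C5 distance of 2.45 Å at the transition state. The forecast of 2.45 Å for C2-C5 was exactly right, which counts as a hit.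

The other new bond is C9-C7, and the computed geometry gives a C9-C7 distance of 2.07 Å. The forecast of 2.10 Å for C9-C7 was 0.03 Å too long, which counts as a hit.

The path ends with a C2-C5 distance of 1.53 Å at the product end of the path and a C9-C7 distance of 1.53 Å.

One question remains: how far along the path does the saddle point stand? By bond order is meant the Wiberg bond order in the IAO basis, by charge the IAO charge, at B3LYP-D3(BJ)/def2-SVP. For the new bonds I read a C2-C5 bond order of 0.25 at the transition state and a C9-C7 bond order of 0.45. Along the chain of partner A I read a C4-C1 bond order of 1.39, a C2-C4 bond order of 1.54 and a C1-C9 bond order of 1.38. The pair of new bonds has a synchronicity of 0.72 at the transition state. C2-C5 has made 25% of its change in bond order at the transition state, and C9-C7 has made 45% of its change in bond order. On average the two forming bonds stand at 35% of their change in bond order. The blind forecast that the transition state would be early holds: the transition state is early.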